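How high is the barrier for `CCO[C:3]1=[CH:2][CH2:6][S:5](=O)(=O)[CH2:9][CH:8]=[CH:1]1>>CCO/[C:3]([CH:2]=[CH2:6])=[CH:1]/[CH:8]=[CH2:9].O=[S:5]=O`, and what does its transition state look like?

Seeing only the structures, the forecaster thought that both carbon-sulfur bonds of the seven-membered ring would break in one concerted motion. As drawn, from left to right, this step is a cheletropic loss of sulfur dioxide from a 2,7-dihydrothiepine 1,1-dioxide to a hexa-1,3,5-triene whose middle double bond is cis along the chain.

Let us read the drawing together. S5 carries two oxygens and is bonded to C6 and C9, the two methylene ends of the ring. In the ring, C2 and C3 are joined by a double bond, and so are C1 and C8, while C3 also bears the ethoxy group. On the product side, C6-C2, C3-C1 and C8-C9 are double bonds, and C2-C3 and C1-C8 are single.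

Now back to the forecaster's reasoning. The forecaster reasoned that the electrons of the breaking bonds would flow straight into a growing conjugated system. It expected this flow to stabilize the transition state and to keep the barrier under that of a five-membered ring of the same kind. It thought that the triene would reach its extended shape with little geometric penalty. The forecaster judged that the ethoxy group would donate mildly into the conjugated system and lower the barrier slightly. It also expected a small asymmetry, with C6-S5 stretching somewhat further than C9-S5. The forecaster pictured both bonds stretched well past their normal length, yet only part of the way to full separation. It reasoned that the triene would still be puckered at that point, and it concluded that the transition state would be central.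

Now we can go through the calculation one quantity at a time. As for the conventions, the level is PBE0-D3(BJ)/def2-TZVP//B3LYP-D3(BJ)/def2-SVP in the gas phase and the energies are given in electronic energy, unless something else is named; a barrier is counted from the minimum at the reactant end of the path. Across the step, the calculation gives a 27.9 kcal/mol reaction energy in electronic energy between the minima at the two ends of the path at PBE0-D3(BJ)/def2-TZVP//B3LYP-D3(BJ)/def2-SVP in the gas phase. On its way there the molecule has to pass a barrier in electronic energy above the minimum at the reactant end of the path at PBE0-D3(BJ)/def2-TZVP//B3LYP-D3(BJ)/def2-SVP in the gas phase that comes to 31.7 kcal/mol. The blind forecast of 27.0 kcal/mol for the barrier in electronic energy above the minimum at the reactant end of the path at PBE0-D3(BJ)/def2-TZVP//B3LYP-D3(BJ)/def2-SVP in the gas phase lies 4.7 kcal/mol under the calculated value.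

Next come the two carbon-sulfur bonds. The optimised structures have C6-S5 at 1.85 Å at the reactant end of the path and C9-S5 at 1.85 Å. The path then brings C6-S5 at 2.55 Å at the transition state. On this bond, the forecast of 2.45 Å for C6-S5 is 0.10 Å shorter than the calculated value and counts as a hit. The other bond stands at C9-S5 at 2.18 Å. The forecast of 2.32 Å for C9-S5 is 0.14 Å longer than the calculated value and counts as a hit.

For the look of the transition state we need one definition: the bond orders are of Wiberg's kind, in the IAO basis and the charges are IAO charges, at B3LYP-D3(BJ)/def2-SVP. The bond order of C6-S5 at the transition state, 0.19, is smaller than that of C9-S5, 0.39. The carbon chain shows a bond order of 1.61 for C6-C2 at the transition state and a bond order of 1.24 for C2-C3. Beside them stand a bond order of 1.37 for C3-C1, a bond order of 1.38 for C8-C9 and a bond order of 1.42 for C1-C8. Back at the sulfur, C6-S5 has made 74% of its change in bond order, and C9-S5 has made 50% of its change in bond order. The two breaking bonds have made 62% of their change in bond order on average. The blind forecast that the transition state would be central does not hold: the saddle point is late.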